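Which bonds form and which break? `C/[C:3](N)=[C:12](\O)[CH2:9][CH:10]=O>>C[C@@:3](N)([CH:10]=O)[C:12](O)=[CH2:9]` is the first reaction. Here C3-C10 forms and C9-C10 breaks. One bond is made and one is lost, and both of them end on C10. Two other bonds change their order as drawn. C9-C12 rises to a double bond. C12-C3 drops to a single bond. I read that as a shift: C10 leaves C9 and lands on C3, and the carbon-carbon double bond moves over by one position.

`O[C@@H]1[C@@H:5]2[O:8]C[C@H:1]12>>O[C@@H]1[C-:5]=[O+:8]C[CH2:1]1` is the second reaction. Here C1-H5 forms, C5-H5 breaks and C1-C5 breaks. One bond is made and two are lost. O8-C5 rises to a double bond. I read that as a shift too: H5 leaves C5 and lands on C1, and those two carbons part company.

Now I read the first reaction's reactant group by group. It is an open chain of five carbons. A methyl group sits on C3, and C3 also carries an amino group. C3 is doubly bonded to C12, and C12 carries a hydroxyl group. So one carbon-carbon double bond has nitrogen on one end and oxygen on the other. C12 is bonded to C9, a methylene carbon. C9 is bonded to C10, and C10 is the carbon of a formyl group. The chain therefore ends in an aldehyde.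

Now the product side. C3 carries four different groups: methyl, amino, the formyl group and C12. The drawing gives C3 a defined configuration. C9 has become a methylene end, doubly bonded to C12. C12 keeps its hydroxyl group. The straight chain is gone, and C3 is now a branch point. The aldehyde is still there, on a new carbon neighbour.

I count the hydrogens next. Three sit on the methyl group, two on nitrogen, one on the hydroxyl oxygen, two on C9 and one on C10. That makes nine. The product side has nine too, and each stays on the atom that held it. No bond to hydrogen is touched. The reacting atoms C3, C12, C9 and C10 form a ring of four atoms at the transition state.

Now the second reaction's reactant. It has no open chain. Two rings share one bond, the bond between C1 and C5. One ring has three atoms: C1, C5 and a carbon bearing a hydroxyl group. The other ring has four atoms: C1, C5, O8 and a methylene carbon. O8 is an ether oxygen, bonded to C5 and to that methylene carbon. The hydroxyl-bearing carbon is bonded to both C1 and C5. H5 sits on C5, and C1 carries a hydrogen of its own.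

The product side has one ring of five atoms: C1, the hydroxyl-bearing carbon, C5, O8 and the methylene carbon. The shared bond is gone, and the two rings have opened into that one. C5 has no hydrogen left. C5 is doubly bonded to O8, with a formal minus charge on C5 and a formal plus charge on O8. C1 now holds two hydrogens, and H5 is one of them. The hydroxyl group stays where it was.

The hydrogens again. One sits on the hydroxyl oxygen, one on the carbon that bears that group, one on C5, one on C1 and two on the methylene carbon. That makes six, and the product side has six too. Here a bond to hydrogen is touched. At the transition state three of the four named atoms form a ring, and a bond that changes lies outside it.

I lay the two drawings next to each other. Each turns one molecule into an isomer of itself. Each moves something from one carbon to another: a formyl group in the first reaction, a hydrogen in the second. The differences start with the atoms. The first reaction has eight atoms other than hydrogen, the second has six. The first has nitrogen, the second has none. The first starts from a chain and ends with a branched chain, the second starts from two rings and ends with one. The first ends with no formal charge on any atom, the second ends with a formal plus and a formal minus. The first breaks one bond, and the second breaks two.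

Read atom by atom at the changing bonds, in the second reaction a hydrogen is among the atoms whose bonds form or break, in the first reaction none is; both start from one molecule and end as one; the two are paired because their electronic barriers lie within 5.0 kcal/mol, their heavy atoms within three, they share no molecule and are not of one class.

What does the calculation say of a formyl group crossing from one carbon to another, and of a hydrogen crossing while a ring opens?

Each barrier is counted from the minimum at the reactant end of the path; all stand at ωB97M-V/def2-TZVP on geometries from B3LYP-D3(BJ)/def2-SVP in the gas phase. A frequency calculation at B3LYP-D3(BJ)/def2-SVP gives the zero-point and thermal terms; the temperature is 298.15 K.

The first reaction's barrier in kcal/mol: electronic energy 53.6; with zero-point energy 52.2; enthalpy 51.6; free energy (harmonic, 1 atm) 53.3; free energy (low modes after Grimme, 1 M) 53.1.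

For the second reaction, in kcal/mol: 58.5 in electronic energy, 55.0 with zero-point energy, 55.0 as an enthalpy, 54.9 as a free energy (harmonic, 1 atm), 54.9 as a free energy (low modes after Grimme, 1 M).

From 1 atm to 1 M neither free-energy barrier moves: in each reaction one species becomes one saddle point. Apart from the standard state, the last step moves the first reaction's barrier by about -0.1 and the second's by about 0.0 kcal/mol: the low modes' treatment after Grimme.

In electronic energy the second reaction's barrier is the higher by 4.9 kcal/mol, in free energy (low modes after Grimme, 1 M) by 1.8 kcal/mol: the gap has shrunk by 3.1 kcal/mol.

Step by step, the first reaction's barrier less the second's changes by +2.1 with zero-point energy, by -0.6 on the way to enthalpy, by +1.8 on the way to free energy and by -0.2 kcal/mol in the last step: together +3.1 kcal/mol, from -4.9 kcal/mol in electronic energy to -1.8 kcal/mol in free energy (low modes after Grimme, 1 M); a plus raises the first reaction's barrier against the second's.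

The largest of the four parts is that of zero-point energy; among pairs of this kind (a hydrogen at the changing bonds in one reaction alone; both from one molecule to one) drawn as this one is, computed alike, in which one step leads at all, it is that step in 74 of every 100; zero-point energy and the step to enthalpy pull against each other.

Zero-point energy shifts the second reaction's barrier by -3.5 and the first reaction's by -1.4 kcal/mol; 2.1 kcal/mol lies between the two steps, and the lower one is the second reaction's.

C5-H5 sits on the carbon shared by the three-membered ring and the four-membered ring of the second reaction's reactant, right beside O8.

The first reaction has nine modes above 2,500 cm-1 in the reactant and nine at the saddle point; the second has six and five; in both the first count equals the number of bonds to hydrogen atoms; C5-H5, the one bond to hydrogen that breaks in the second reaction, stands beside one such mode that is missing at its saddle point; the first reaction has no bond to hydrogen that breaks and keeps every such mode.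

Both drawings carry hydrogens that stretch and bend, and I take the stretches apart from everything else: the modes above 2,500 cm-1 move the first reaction's barrier by +0.2 and the second's by -4.6 kcal/mol: the second reaction's part is the lower by 4.8 kcal/mol; all other modes together move the first's by -1.6 and the second's by +1.1 kcal/mol.

My second reaction shifts a hydrogen from one carbon to another and my first shifts a formyl group from one carbon to another: in this pair, as in 79 of 100 of its kind, the lower zero-point step is that of the reaction with a hydrogen among the atoms whose bonds form or break; here every pair of the kind is counted, whichever step leads, and only the two zero-point steps are compared.

The modes above 2,500 cm-1 are the stretches of the bonds to hydrogen; in the second reaction the hydrogen whose bond breaks has no such stretch at the saddle point, and that stretch's zero-point energy comes off the barrier; all other modes together take back 2.7 kcal/mol of the 4.8 kcal/mol that the modes above 2,500 cm-1 put between the two zero-point steps.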